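`O=c1o[cH:2][c:6](C(F)(F)F)[cH:8][cH:9]1.CS[C:1]#[CH:4]>>CS[C:1]1=[CH:4][C@H:9]2C(=O)O[C@@H:2]1[C:6](C(F)(F)F)=[CH:8]2`

`O=c1o[cH:2][c:6](C(F)(F)F)[cH:8][cH:9]1.[CH:4]#[CH:1]>>O=C1O[C@@H:2]2[C:6](C(F)(F)F)=[CH:8][C@H:9]1[CH:4]=[CH:1]2`

The two reactions shown share their class: either one, taken from left to right as drawn, is a Diels-Alder reaction of a 2-pyrone with an alkyne.

One group separates the two reactions: on C1 the methylthio member carries a methylthio group where the hydrogen member carries a hydrogen. On the left-hand side of each reaction stand two molecules. One is the same in both members, a six-membered pyrone ring made up of the ring oxygen, the carbonyl carbon, C9, C8, C6 and C2, with a trifluoromethyl group on C6. The other is an alkyne with the triple bond C1-C4, and C4 bears a hydrogen. On the right-hand side stands one molecule, a bicyclic lactone with the bridgeheads C2 and C9, linked by three bridges of two atoms each: C1 and C4; C6 and C8; the ring oxygen and the carbonyl carbon. Two bonds are new on the right-hand side, C9-C4 and C2-C1, and none is gone. With the pyrone drawn in localised double bonds, C9-C8 drops to a single bond and C6-C2 drops to a single bond, while C8-C6 rises to a double bond and the triple bond C4-C1 becomes a double bond. The changed group sits on C1 on both sides, an atom whose bonds change: in the alkyne at one end of the triple bond, in the product on a bridge atom bonded to the bridgehead C2 and to C4.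

The reaction energies compared are electronic ones, for the gas phase; structures are not part of the comparison: reactants and products are those optimised at B3LYP-D3(BJ)/def2-SVP for both levels; either member's reaction energy is a difference between the separate, relaxed molecules of the two sides: right-hand side less left-hand side; lower means more negative or less positive, and a lower member is named only where the two differ by more than 1.0 kcal/mol. The methylthio member's reaction energy at B3LYP/def2-SVP amounts to -32.5 kcal/mol, the hydrogen member's to -33.5 kcal/mol; with a difference of 1.0 kcal/mol no lower member is named. For the reaction energy at B3LYP-D3(BJ)/def2-SVP the calculation returns -41.4 kcal/mol for the methylthio member and -39.7 kcal/mol for the hydrogen member; the two differ by 1.7 kcal/mol, with the methylthio member the lower. The hydrogen member's reaction energy less the methylthio member's equals the energy of an exchange on paper, in which the hydrogen member's reaction runs forwards and the methylthio member's backwards. The methylthio member's reaction energy shifts by -8.9 kcal/mol between B3LYP/def2-SVP and B3LYP-D3(BJ)/def2-SVP; the hydrogen member's shifts by -6.2 kcal/mol; that takes the difference from -1.0 kcal/mol to +1.7 kcal/mol: a change of 2.7 kcal/mol. For this class the count runs over 533 pairs, which draw on 315 reactions: one reaction energy shifts by 8.9 kcal/mol and a pair's difference by 1.1 kcal/mol (median sizes); in eight pairs out of ten the difference changes by 2.3 kcal/mol at most; 419 pairs can be ranked at B3LYP/def2-SVP, and at B3LYP-D3(BJ)/def2-SVP the ranking is unchanged in 364, reversed in 4 and lost, as too close, in 51; the pairs counted for the class include this pair. If a further pair from the class is to be judged, the difference at B3LYP/def2-SVP serves as the estimate at B3LYP-D3(BJ)/def2-SVP, to within 2.3 kcal/mol eight times out of ten; in 364 of the 419 ranked pairs the lower member stays the same; single reaction energies are shifted at least twice as much, 8.9 kcal/mol against 1.1 kcal/mol in the median; the 2.3 kcal/mol reflects how the differences scatter, not how accurate either level is. This pair's own difference changes by 2.7 kcal/mol between the two settings, outside the rule's 2.3 kcal/mol; and a ranking is possible at B3LYP-D3(BJ)/def2-SVP (the methylthio member lower) but not at B3LYP/def2-SVP.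

How often such an estimate holds was counted on some computed cases of the class; for further cases it may hold less often.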